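Start with what you can read off the drawing. The azide is `COC(=O)[N:5]=[N+:4]=[N-:3]`: an ester group sits on N5, and N3 is the bare nitrogen at the other end. In the methyl member its partner is `C[CH:9]=[CH2:6]`, with a methyl group on C9 and C6 as a methylene end. In the dimethoxyboryl member the partner is `COB(OC)[CH:9]=[CH2:6]`: the dimethoxyboryl group stands on the same C9, and nothing else in the pair is altered.

What do you draw for the reaction? Take the methyl member: `COC(=O)[N:5]=[N+:4]=[N-:3].C[CH:9]=[CH2:6]>>COC(=O)[N:5]1[N:4]=[N:3][C@H:9](C)[CH2:6]1`. N5-C6 forms, N3-C9 forms, and a ring of five atoms closes. Within the alkene, C6-C9 drops to a single bond, and in the azide N5-N4 drops to a single bond. Where, then, does the varied group sit? C9 is an atom that takes a new bond, and the group stands directly on it.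

What would you expect from the structures alone? The forecaster thought that a methyl group would leave the alkene essentially unactivated. The forecaster reasoned that the empty p orbital on boron would conjugate with the double bond and lower the alkene's empty orbital. It expected the two methoxy oxygens to mute that effect in part. It reasoned that charge separation along the alkene would be better accommodated with an electron-deficient boron on C9. The forecaster concluded that the dimethoxyboryl member would have the lower barrier, and that the methoxy groups would limit the margin.

Here the level is ωB97M-V/def2-TZVP//B3LYP-D3(BJ)/def2-SVP in the gas phase, energies are told in electronic energy and a barrier is measured from the separated molecules, save where something else is named. The blind forecast that the dimethoxyboryl member would have the lower barrier holds: the barrier in electronic energy above the separated molecules at ωB97M-V/def2-TZVP//B3LYP-D3(BJ)/def2-SVP in the gas phase for the methyl member, 21.1 kcal/mol, is higher than that for the dimethoxyboryl member, 16.2 kcal/mol. And the margin: the blind forecast of 2.5 kcal/mol for the gap by which the dimethoxyboryl member would lie below the other, both barriers taken in electronic energy above the separated molecules at ωB97M-V/def2-TZVP//B3LYP-D3(BJ)/def2-SVP in the gas phase, came out 2.4 kcal/mol too small. Hold on to the result of the calculation as you read on: the barrier in electronic energy above the separated molecules at ωB97M-V/def2-TZVP//B3LYP-D3(BJ)/def2-SVP in the gas phase of the dimethoxyboryl member lies 4.9 kcal/mol below that of the methyl member.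

Now turn to the transition states. The varied group stands on C9. The bond to ask about is N3-C9, and then N5-C6 at the methylene end. How far has each of them come in each member? The bond orders are of Wiberg's kind, in the IAO basis, at B3LYP-D3(BJ)/def2-SVP. The two members are about the same in the mean share of their change in bond order that the two forming bonds have made, the share of its change in bond order that N5-C6 has made, the share of its change in bond order that N3-C9 has made and the synchronicity, all at the transition state. And where on the path does the saddle point sit? In the calculation, the transition state is early in both members.

Where does the step end, once the ring has closed? For the two products, the reaction energy in electronic energy between the separate, relaxed molecules of the two sides at ωB97M-V/def2-TZVP//B3LYP-D3(BJ)/def2-SVP in the gas phase for the dimethoxyboryl member, -31.1 kcal/mol, is higher than that for the methyl member, -32.2 kcal/mol.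

Finally, you can see the same pair of barriers from the method that supplied the geometries: the barrier in electronic energy above the separated molecules at B3LYP-D3(BJ)/def2-SVP in the gas phase for the dimethoxyboryl member, 8.9 kcal/mol, is lower than that for the methyl member, 13.9 kcal/mol.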